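Which groups sit on and next to the reacting atoms of `C[C:6](/[CH:3]=[C:7](/c1ccccc1F)[CH:8]=[CH2:1])=[C:4]=O>>C[C:6]1=[CH:3][C:7](c2ccccc2F)=[CH:8][CH2:1][C:4]1=O`?

The step drawn here, read from left to right, is a six-electron ring closure of a dienylketene to a cyclohexa-2,4-dienone.

What does each end of the chain carry? C4 is the ketene carbon: it holds the oxygen by a double bond, is double-bonded to C6 as well, and bears no hydrogen. C1 is a methylene end, double-bonded to C8. Beside C4, the neighbour C6 bears a methyl group. Beside C1, the neighbour C8 bears one hydrogen.

What lies between those ends? A single bond joins C6 to C3, a carbon with one hydrogen, and C3 is double-bonded to C7. C7 bears a phenyl ring with fluorine on the ring carbon next to the point of attachment, and a single bond joins C7 to C8.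

What stands on the product side? The product is a ketone with a ring of six atoms. In it, C4 is the ketone carbon, bonded to the oxygen, to C6 and to C1, and C1 is a ring methylene between C4 and C8.

Which bond is new? C4-C1 forms, and it closes the ring.

Which bonds are gone? The drawing breaks no bond between two atoms. C4-C6 drops to a single bond, C3-C7 drops to a single bond, and C8-C1 drops to a single bond. C6-C3 rises to a double bond, and C7-C8 rises to a double bond.

The comparison is of electronic energies in the gas phase; a reaction energy is the difference between the minima at the two ends of the path; one set of geometries, optimised at B3LYP-D3(BJ)/def2-SVP, serves both levels.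

The reaction energy of this step is -32.2 kcal/mol at M06-2X/def2-TZVP, -34.4 kcal/mol at ωB97M-V/def2-TZVP; the shift is -2.2 kcal/mol.

Among the 67 steps counted for this class, the median shift is -2.0 kcal/mol and eight of ten fall between -2.4 kcal/mol and -1.8 kcal/mol; this step, one of those counted, lies inside that span.

With a further step of this class in hand, its reaction energy at M06-2X/def2-TZVP less 2.0 kcal/mol stands for the one at ωB97M-V/def2-TZVP; 0.4 kcal/mol is the margin, that span's farthest reach from its median; the margin is on the shift between the two levels alone, not on how accurate either level is.

This step by the rule: -32.2 kcal/mol less 2.0 kcal/mol comes to -34.2 kcal/mol; the calculation at ωB97M-V/def2-TZVP has -34.4 kcal/mol, 0.2 kcal/mol away, inside the margin.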